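Let us put both reactions on the board: `C[C:4](C)=[C:2]=O.FC(F)[C:3]#[CH:5]>>C[C:4]1(C)[C:2](=O)[C:3](C(F)F)=[CH:5]1` and `C[C:4](C)=[C:2]=O.Cl[C:3]#[CH:5]>>C[C:4]1(C)[C:2](=O)[C:3](Cl)=[CH:5]1`. The left-hand partner is the same in both, `C[C:4](C)=[C:2]=O`, with two methyl groups on C4 and the oxygen on C2. The other partner is a terminal alkyne, with the triple bond between C3 and C5 and a hydrogen on C5. We change one thing, the group on C3: a difluoromethyl group in `[CH:5]#[C:3]C(F)F`, a chlorine in `[CH:5]#[C:3]Cl`. We can read off the drawing that C2-C3 forms and C4-C5 forms. The products, `CC1(C)C=C(C(F)F)C1=O` and `CC1(C)C=C(Cl)C1=O`, each carry a ring of four atoms. The group we change stands directly on an atom that gains a bond.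

What should such a change do? The forecaster reasoned that the alkyne would supply the electrons to C2. It expected the chlorine to keep the triple bond nucleophilic by pushing a lone pair into it. It expected the difluoromethyl group to drain the triple bond inductively, with no lone pair to offer. The forecaster concluded that the chloro member should have the lower barrier, and it guessed a figure for the gap as well.

What follows is electronic energy at ωB97M-V/def2-TZVP on geometries from B3LYP-D3(BJ)/def2-SVP in the gas phase wherever nothing else is named, with each barrier counted from the separated molecules. The blind forecast that the chloro member would have the lower barrier does not hold: the barrier in electronic energy above the separated molecules at ωB97M-V/def2-TZVP//B3LYP-D3(BJ)/def2-SVP in the gas phase for the difluoromethyl member, 29.0 kcal/mol, is lower than that for the chloro member, 31.0 kcal/mol. On the size of the gap, the blind forecast of 2.0 kcal/mol for the gap by which the chloro member would lie below the other, both barriers taken in electronic energy above the separated molecules at ωB97M-V/def2-TZVP//B3LYP-D3(BJ)/def2-SVP in the gas phase, came out 4.0 kcal/mol too large. Set side by side, the barrier in electronic energy above the separated molecules at ωB97M-V/def2-TZVP//B3LYP-D3(BJ)/def2-SVP in the gas phase of the chloro member lies 2.0 kcal/mol above that of the difluoromethyl member.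

Now we look at each transition state. We start from the new bond at the carbon carrying the changed group, C2-C3. Bond orders are Wiberg bond orders in the IAO basis, at B3LYP-D3(BJ)/def2-SVP. C2-C3 at the transition state of the difluoromethyl member, 1.73 Å, is shorter than that bond at the transition state of the chloro member, 1.79 Å, and the share of its change in bond order that C2-C3 has made at the transition state of the chloro member, 49%, is smaller than that at the transition state of the difluoromethyl member, 55%. We turn to the other new bond, C4-C5. The two members are about the same in the C4-C5 distance and the share of its change in bond order that C4-C5 has made, all at the transition state. Within each member, C2-C3 is further along than C4-C5 at the transition state of the difluoromethyl member, and at the transition state of the chloro member, C2-C3 is further along than C4-C5. The transition state is early in both members. The step closes in the drawn ring, and the reaction energy in electronic energy between the separate, relaxed molecules of the two sides at ωB97M-V/def2-TZVP//B3LYP-D3(BJ)/def2-SVP in the gas phase for the chloro member, -50.6 kcal/mol, is lower than that for the difluoromethyl member, -46.5 kcal/mol.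

How does the C2-C3 distance at the transition state go with the barrier in this pair? In this pair the lower barrier in electronic energy above the separated molecules at ωB97M-V/def2-TZVP//B3LYP-D3(BJ)/def2-SVP in the gas phase goes with the shorter C2-C3 distance at the transition state.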